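`C[C:8](C)=[N+:5]=[N-:4].CS[C:6](C)=[CH2:2]`

Student: when somebody quotes the barrier of this cycloaddition, which number do they mean?

Tutor: Begin with the ring of five reacting atoms: C8, N5, N4, C6 and C2. Three of them come from `C[C:8](C)=[N+:5]=[N-:4]`, where C8 carries two methyl groups, N5 is drawn with a positive formal charge and the terminal N4 with a negative one. The other two come from `CS[C:6](C)=[CH2:2]`, where C6 carries a methyl group and a methylthio group, and C2 is a plain methylene end. The whole step is `C[C:8](C)=[N+:5]=[N-:4].CS[C:6](C)=[CH2:2]>>CS[C@@:6]1(C)[N:4]=[N:5][C:8](C)(C)[CH2:2]1`.

Read the drawn structures from left to right. C8-C2 forms, and N4-C6 forms, so the chain of three atoms is joined at both ends to the two alkene carbons. C8-N5 drops to a single bond. C2-C6 drops to a single bond. The product `CS[C@:6]1(C)[CH2:2][C:8](C)(C)[N:5]=[N:4]1` is a five-membered ring that keeps a nitrogen-nitrogen double bond, with C6 as a stereocentre bearing sulfur, methyl, nitrogen and the ring methylene.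

That settles what happens, and it leaves open what you asked. How high does the saddle point lie? Above what is the height counted? And does the answer stay put if the same geometries are handed to another functional and basis set?

A convention has to come before any number. Here, energies are given in electronic energy at ωB97M-V/def2-TZVP//B3LYP-D3(BJ)/def2-SVP in the gas phase, unless something else is named, and a barrier is counted from the separated molecules. Under that convention the calculation finds an 11.5 kcal/mol barrier in electronic energy above the separated molecules at ωB97M-V/def2-TZVP//B3LYP-D3(BJ)/def2-SVP in the gas phase.

Now hold the structures fixed and change only the level: with the saddle point and the minima on both sides kept as optimised at B3LYP-D3(BJ)/def2-SVP, the barrier in electronic energy above the separated molecules in the gas phase comes to 7.9 kcal/mol at B3LYP-D3(BJ)/def2-SVP, 16.0 kcal/mol at B3LYP/6-31G(d), 7.0 kcal/mol at B3LYP-D3(BJ)/6-31G(d), 11.6 kcal/mol at ωB97X-D/6-311+G(d,p) and 11.5 kcal/mol at ωB97M-V/def2-TZVP. Five correct numbers for one saddle point, then. Each can also be read as a shift against the level that produced the geometry. For the functional used in its plain form, set against B3LYP-D3(BJ)/def2-SVP, B3LYP/6-31G(d)//B3LYP-D3(BJ)/def2-SVP raises the barrier, counted from the separated molecules, by 8.2 kcal/mol, both in electronic energy in the gas phase. With a change of basis set alone, set against B3LYP-D3(BJ)/def2-SVP, B3LYP-D3(BJ)/6-31G(d)//B3LYP-D3(BJ)/def2-SVP moves the barrier, counted from the separated molecules, by 0.9 kcal/mol, which counts as about the same, both in electronic energy in the gas phase. For the range-separated functional, set against B3LYP-D3(BJ)/def2-SVP, ωB97X-D/6-311+G(d,p)//B3LYP-D3(BJ)/def2-SVP raises the barrier, counted from the separated molecules, by 3.7 kcal/mol, both in electronic energy in the gas phase.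

What does a surrounding medium do to the same height? For acetonitrile, going from the gas phase to a conductor-like polarizable continuum model of acetonitrile at B3LYP-D3(BJ)/def2-SVP, in electronic energy, raises the barrier, counted from the separated molecules, by 1.3 kcal/mol. In the other model of that solvent, going from the gas phase to the SMD (solvation model based on density) continuum model of acetonitrile at B3LYP-D3(BJ)/def2-SVP, in electronic energy, moves the barrier, counted from the separated molecules, by 0.8 kcal/mol, which counts as about the same. Turning to toluene, going from the gas phase to a conductor-like polarizable continuum model of toluene at B3LYP-D3(BJ)/def2-SVP, in electronic energy, moves the barrier, counted from the separated molecules, by 0.7 kcal/mol, which counts as about the same. Finally, going from the gas phase to the SMD (solvation model based on density) continuum model of toluene at B3LYP-D3(BJ)/def2-SVP, in electronic energy, moves the barrier, counted from the separated molecules, by 0.4 kcal/mol, which counts as about the same.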